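`O=CC1(C=O)CC[C:1](=[O+:8][O-:5])[CH2:9]C1`

What does it take to carry one hydrogen from C9 over to O5? Let us put the step on the board: `O=CC1(C=O)CC[C:1](=[O+:8][O-:5])[CH2:9]C1>>O=CC1(C=O)CC[C:1]([O:8][OH:5])=[CH:9]C1`.

The step drawn here, read from left to right, is a 1,4-shift of a hydrogen from the syn alkyl group of a carbonyl oxide to its end oxygen.

We begin with the drawing. The reactant is built on a six-membered carbon ring. C1 is a ring carbon, doubly bonded to O8, and O8 in turn carries O5. O8 bears a positive formal charge and O5 a negative one. C9 is the ring neighbour of C1 and holds two hydrogens, one of which is H9. The ring carbon across from C1 carries two formyl groups, and they stay untouched in the drawing.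

Now the right-hand side. H9-O5 forms and H9-C9 breaks. C9-C1 rises to a double bond, while C1-O8 drops to a single bond. The two oxygen atoms stay bonded to each other, so the product carries an oxygen-oxygen-hydrogen chain on C1.

That leaves us with open questions. How long are the two bonds to H9 at the saddle point? Which has come further? How high is the climb, and where does it end?

The optimised saddle point, with a single imaginary frequency of 1507i cm-1, has H9-O5 at 1.40 Å and H9-C9 at 1.32 Å at the transition state. For progress we need a yardstick, and here bond orders are Wiberg bond orders in the IAO basis and charges are IAO charges, at B3LYP-D3(BJ)/def2-SVP. In these terms, H9-O5 stands at 39% of its change in bond order at the transition state, and H9-C9 stands at 43% of its change in bond order. So which bond has come further? At the transition state, H9-C9 and H9-O5 are about equally far along. Where on the way does this point stand? The saddle point is central, and the path runs in one stage.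

What of the two bonds in the frame? The saddle point carries a bond order of 1.30 for C9-C1 at the transition state and a bond order of 1.33 for C1-O8.

Does the travelling hydrogen change its charge on the way? The calculation places 0.15 e on H9 at the reactant end of the path and 0.24 e on H9 at the transition state. The receiving oxygen has -0.46 e on O5 at the reactant end of the path and -0.40 e on O5 at the transition state.

Now for the height of the climb. The level is ωB97M-V/def2-TZVP//B3LYP-D3(BJ)/def2-SVP in the gas phase, the energies are given in electronic energy and a barrier is counted from the reactant at its lowest located minimum, unless something else is named. We arrive at a 14.0 kcal/mol barrier in electronic energy above the reactant at its lowest located minimum at ωB97M-V/def2-TZVP//B3LYP-D3(BJ)/def2-SVP in the gas phase. And where does the step end? At the product, with a reaction energy that comes to -23.2 kcal/mol in electronic energy between the reactant and the product, each at its lowest located minimum at ωB97M-V/def2-TZVP//B3LYP-D3(BJ)/def2-SVP in the gas phase.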